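`COC(=O)[C:5]1=[C:1](c2ccccc2F)[CH2:6][C:2](=O)[O:9][CH2:4]1`

Two bonds have to be broken here, C6-C2 and C4-O9, and the drawn reaction makes no bond between atoms that are unbonded in the reactant. What is made is bond order along the links that remain: C6-C1 rises to a double bond, C5-C4 rises to a double bond and O9-C2 rises to a double bond, while C1-C5 drops to a single bond.

The reactant is `COC(=O)C1=C(c2ccccc2F)CC(=O)OC1`, a cyclic ester with a six-membered ring of five carbons and one oxygen. Its labelled form is `COC(=O)[C:5]1=[C:1](c2ccccc2F)[CH2:6][C:2](=O)[O:9][CH2:4]1`. Going round the ring from the oxygen, O9 is bonded to the carbonyl carbon C2 and to the methylene carbon C4; C4 is joined to C5, C5 carries a double bond to C1, C1 is joined to the methylene carbon C6, and C6 is bonded back to C2. Two substituents stand on the ring's carbon-carbon double bond: C5 bears the methyl ester group, and C1 bears a phenyl ring with a fluorine on one ortho carbon. C2 carries the carbonyl oxygen outside the ring, and C4 and C6 each carry two hydrogens.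

Two molecules leave the step, and the ring is lost. C2 and O9 depart with the carbonyl oxygen as carbon dioxide, `O=C=O`. The four remaining ring carbons stay linked as a chain in the diene `C=C(C(=C)c1ccccc1F)C(=O)OC`, labelled `COC(=O)[C:5]([C:1](c1ccccc1F)=[CH2:6])=[CH2:4]`. C4 and C6 are its two methylene ends, and C5 and C1 are its two inner carbons. Each substituent stays on the carbon it held in the ring: the methyl ester group on C5, the fluorophenyl group on C1. No bond inside either group stands among those that change.

As drawn, this reaction is a retro-hetero-Diels-Alder loss of carbon dioxide from a 3,6-dihydro-2-pyranone to a diene; a card of that class is counted over 38 such reactions that we have computed ourselves, each with a path that joins its two ends; all of them start from a 3,6-dihydro-2-pyranone with groups at positions 4 and 5, and have an aryl or hetaryl group as their varied group. A barrier counts from the minimum at the reactant end of the path; all energies are electronic, at ωB97M-V/def2-TZVP//B3LYP-D3(BJ)/def2-SVP in the gas phase. The card's median barrier is 44.5 kcal/mol, and eight of ten of its barriers lie between 43.0 kcal/mol and 48.5 kcal/mol. Tried on its own members, each left out in turn, the median of the others misses the calculated barrier by 1.7 kcal/mol on the mean; 71% of these estimates lie within two kcal/mol. Left out in its turn, this reaction is given 44.6 kcal/mol. The barrier from the calculation itself is 44.1 kcal/mol. Among the card's barriers this one lies inside the span that holds eight of ten. At 0.5 kcal/mol too high, the estimate's miss is smaller than the card's mean error of 1.7 kcal/mol. At the saddle point, C6-C2 measures 1.70 Å to 1.78 Å in eight of ten of the card's reactions, 1.75 Å by the card's estimate and 1.76 Å in the calculation; C4-O9 measures 2.17 Å to 2.25 Å in eight of ten of the card's reactions, 2.22 Å by the card's estimate and 2.23 Å in the calculation. The saddle point is central, judged by how far the bond changes have come.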